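On seeing the structures, the first thought is of a chain whose two ends can meet: `COC[C:7]([CH:6]=[CH2:9])=[N+:2]=[N-:1]>>COC[C:7]1=[CH:6][CH2:9][N:1]=[N:2]1`. The forecaster reasoned that the terminal nitrogen N1 would attack the terminal alkene carbon C9. The step drawn here, read from left to right, is a 1,5-electrocyclisation of a vinyldiazo compound to a 3H-pyrazole. As drawn, C9-N1 forms, C9-C6 and C7-N2 drop to single bonds and C6-C7 rises to a double bond. The drawn product is a five-membered ring that holds both nitrogens. The methoxymethyl group is attached to C7, and C9 is a methylene end that carries no substituent.

The forecaster reasoned that one new bond with no bond lost should make the step strongly exothermic. The forecaster argued that the conversion of the high-energy diazo unit into a cyclic azo compound would supply the driving force. The forecaster judged the methoxymethyl group to be an inert arm outside the conjugated system, and it expected that group to change the barrier only slightly. The open terminus at C9 was thought to offer good overlap for the new bond. The forecaster pictured a pericyclic closure that delocalises charge, and it reasoned that this should ease the ring closure. The forecaster reasoned that these points together should fix an estimate for the barrier. The forecaster inferred an early transition state from the strongly exothermic balance, and it expected the forming bond to be still long at that point.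

The energies come next. The level is ωB97X-D/def2-TZVP//B3LYP-D3(BJ)/def2-SVP in the gas phase and the energies are given in electronic energy, unless something else is named; a barrier is counted from the reactant at its lowest located minimum. Across the whole step, the calculation has a reaction energy in electronic energy between the separate, relaxed molecules of the two sides at ωB97X-D/def2-TZVP//B3LYP-D3(BJ)/def2-SVP in the gas phase that comes to -12.4 kcal/mol. Between the two ends, the path has a single stage. How high is the saddle point? With the saddle point and the minima on both sides kept as optimised at B3LYP-D3(BJ)/def2-SVP, the barrier in electronic energy above the reactant at its lowest located minimum in the gas phase comes to 25.8 kcal/mol at B3LYP-D3(BJ)/def2-SVP, 25.4 kcal/mol at B3LYP-D3(BJ)/def2-TZVP, 27.8 kcal/mol at M06-2X/6-311+G(d,p), 27.1 kcal/mol at M06-2X/6-31G(d) and 27.2 kcal/mol at ωB97X-D/def2-TZVP. The blind forecast of 18.0 kcal/mol for the barrier in electronic energy above the reactant at its lowest located minimum at ωB97X-D/def2-TZVP//B3LYP-D3(BJ)/def2-SVP in the gas phase came out 9.2 kcal/mol too low.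

Two continuum treatments of one solvent come next. In the first, going from the gas phase to a conductor-like polarizable continuum model of acetonitrile at B3LYP-D3(BJ)/def2-SVP, in electronic energy, moves the barrier, counted from the reactant at its lowest located minimum, by 0.5 kcal/mol, which counts as about the same. In the second, going from the gas phase to the SMD (solvation model based on density) continuum model of acetonitrile at B3LYP-D3(BJ)/def2-SVP, in electronic energy, lowers the barrier, counted from the reactant at its lowest located minimum, by 1.1 kcal/mol. The same two treatments are then applied to a second solvent. With the first of them, going from the gas phase to a conductor-like polarizable continuum model of toluene at B3LYP-D3(BJ)/def2-SVP, in electronic energy, moves the barrier, counted from the reactant at its lowest located minimum, by 0.2 kcal/mol, which counts as about the same. With the second of them, going from the gas phase to the SMD (solvation model based on density) continuum model of toluene at B3LYP-D3(BJ)/def2-SVP, in electronic energy, moves the barrier, counted from the reactant at its lowest located minimum, by 0.8 kcal/mol, which counts as about the same.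

The geometry of the saddle point is the next question, and the bond to look at is the one being made. The closed ring has a C9-N1 distance of 1.47 Å at the product end of the path. The optimised saddle point has a C9-N1 distance of 2.19 Å at the transition state. The forecast of 2.20 Å for C9-N1 came out 0.01 Å too long, which counts as a hit.

The electronic side of the saddle point needs a convention: charges are IAO charges and bond orders are Wiberg bond orders in the IAO basis, at B3LYP-D3(BJ)/def2-SVP. The terminal nitrogen appears as N1 with a charge of -0.12 e at the reactant end of the path and N1 with a charge of -0.09 e at the transition state. The terminal carbon appears as C9 with a charge of -0.33 e at the reactant end of the path and C9 with a charge of -0.33 e at the transition state. The new bond shows a bond order of 0.46 for C9-N1, and C9-N1 has made 40% of its change in bond order. Along the three-carbon unit the saddle point has a bond order of 1.43 for C6-C7 and a bond order of 1.45 for C9-C6. The nitrogen pair shows a bond order of 2.11 for N2-N1. The blind forecast that the transition state would be early does not hold: the transition state is central.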